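`O=[S:7]1(=O)[CH2:5][C:4](C(F)F)=[CH:3][C@@H:8]1c1ccccc1`

A phenyl group and one hydrogen are attached to C8, a difluoromethyl group to C4, and two hydrogens to C5 in the step `O=[S:7]1(=O)[CH2:5][C:4](C(F)F)=[CH:3][C@@H:8]1c1ccccc1>>O=[S:7]=O.FC(F)[C:4](=[CH2:5])/[CH:3]=[CH:8]/c1ccccc1`. As drawn, from left to right, this step is a cheletropic loss of sulfur dioxide from a 3-sulfolene to a diene. The reactant `O=[S:7]1(=O)[CH2:5][C:4](C(F)F)=[CH:3][C@@H:8]1c1ccccc1` is a five-membered ring built from S7, C5, C4, C3 and C8. S7 bears two doubly bonded oxygen atoms and has C5 and C8 as its carbon neighbours. C3 carries one hydrogen and is joined to C4 by the double bond of the ring, and C4 has no hydrogen. C8 is a stereocentre, drawn with one defined configuration, and is bonded to both S7 and C3. The difluoromethyl carbon holds two fluorine atoms and one hydrogen and lies outside the ring. The product side has two molecules. One is sulfur dioxide, `O=[S:7]=O`, in which S7 has two oxygen atoms and no carbon neighbour. The other is the open-chain diene `[CH2:5]=[C:4](/[CH:3]=[CH:8]/c1ccccc1)C(F)F`, whose chain runs through C5, C4, C3 and C8. C5-S7 breaks and C8-S7 breaks. C5-C4 rises to a double bond, and C3-C8 rises to a double bond. C4-C3 drops to a single bond. The step joins no two atoms that stand unbonded in the reactant. In the diene, C5 is a terminal methylene carbon. The C3-C8 double bond is drawn trans, with C4 and the phenyl group on opposite sides. The stereocentre at C8 is absent from the diene. One set of geometries, optimised at B3LYP-D3(BJ)/def2-SVP, serves both levels; by reaction energy is meant the difference between the separate, relaxed molecules of the two sides; the energies are electronic, in the gas phase. This step's reaction energy reads 5.0 kcal/mol at B3LYP-D3(BJ)/def2-SVP and 8.8 kcal/mol at B3LYP-D3(BJ)/def2-TZVP, a shift of +3.8 kcal/mol. For this class (493 counted steps), shifts run from +2.3 kcal/mol to +5.6 kcal/mol in eight cases of ten, with a median of +4.1 kcal/mol; among those counted, this step lies inside that span. For a further step of this class, the estimate of the reaction energy at B3LYP-D3(BJ)/def2-TZVP is the value at B3LYP-D3(BJ)/def2-SVP plus 4.1 kcal/mol, usually to within 1.8 kcal/mol, that span's farthest reach from its median; it is the shift's spread that the margin measures: how near either level comes to the true value is another matter. For this step the rule yields 5.0 kcal/mol plus 4.1 kcal/mol, that is 9.1 kcal/mol, against 8.8 kcal/mol at B3LYP-D3(BJ)/def2-TZVP; the two values lie 0.3 kcal/mol apart, inside the margin.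

How often such an estimate holds was counted on some computed cases of the class; for further cases it may hold less often.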